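I put the step in front of me: `CC(=O)OC[CH2:1][S:3][S@:2](C(C)(C)C)=[O:9]>>CC(=O)OC[CH:1]=[S:3].CC(C)(C)[S:2][OH:9]`. To the forecaster, O9 looked like an internal base that should reach for H1 on C1.

As drawn, from left to right, this step is a syn elimination of a thiosulfinate over five centres, giving a thiocarbonyl compound and a sulfenic acid.

I read the drawing atom by atom and commit to each link. C1 carries H1 and is bonded to S3. S3 is bonded to S2. S2 carries the tert-butyl group and O9. The ester group stands on the methylene carbon next to C1. Now the changes. H1-O9 forms. H1-C1 breaks. S3-S2 breaks. C1-S3 rises to a double bond. S2-O9 drops to a single bond. The atoms H1, C1, S3, S2 and O9 make a ring of five atoms at the transition state.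

Next comes the height of the barrier, as the forecaster saw it. The forecaster reasoned that a sulfur-sulfur bond is long and weak, so the reorganisation of the bonds should come easily. It reasoned that the thiocarbonyl product should push the other way, with its poorly overlapping pi bond. The forecaster judged that the ester group would give the new double bond no conjugative help. The forecaster concluded that these effects should settle on one figure for the barrier.

Then the geometry. The forecaster expected the transfer of H1 to be in mid-course at the saddle point, with H1-C1 clearly stretched. It expected S3-S2, long from the start, to stretch by a good margin as well. The forecaster reasoned that the step should be close to thermoneutral or mildly uphill. It concluded that the transition state should be neither clearly early nor clearly late, but central.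

Now I go to the calculation, bond by bond. I take the carbon-hydrogen bond. The optimised structures have H1-C1 measuring 1.10 Å at the reactant end of the path and H1-C1 measuring 1.41 Å at the transition state. The forecast of 1.40 Å for H1-C1 turned out 0.01 Å too short, which counts as a hit.

I move to the sulfur-sulfur bond. The path has S3-S2 measuring 2.24 Å at the reactant end of the path and S3-S2 measuring 2.57 Å at the transition state. The forecast of 2.55 Å for S3-S2 turned out 0.02 Å too short, which counts as a hit.

The new bond to hydrogen comes next, with H1-O9 measuring 1.20 Å and H1-O9 measuring 0.98 Å at the product end of the path.

Lengths alone leave me short of a measure of progress, so I need a scale. To fix the terms, by bond order is meant the Wiberg bond order in the IAO basis, by charge the IAO charge, at B3LYP-D3(BJ)/def2-SVP. At the saddle point I read a bond order of 0.48 for H1-O9 at the transition state, a bond order of 0.40 for H1-C1 and a bond order of 0.43 for S3-S2. The two remaining bonds of the ring show a bond order of 1.36 for C1-S3 and a bond order of 1.09 for S2-O9.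

How far has the whole change come? The three forming and breaking bonds have made 55% of their change in bond order on average. The blind forecast that the transition state would be central holds: this is a central transition state.

I check the motion at the saddle point. The structure has a single imaginary frequency of 1256i cm-1. H1-C1 makes up 53% of the stretching of the three forming and breaking bonds in the imaginary mode, and S3-S2 makes up 0% of the stretching of the three forming and breaking bonds in the imaginary mode.

I check the charges on the sulfinyl sulfur, atom against itself. The path has S2 with a charge of 0.90 e at the reactant end of the path and S2 with a charge of 0.64 e at the transition state. Its oxygen shows O9 with a charge of -0.80 e at the reactant end of the path and O9 with a charge of -0.64 e at the transition state.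

Energy is what remains. Unless something else is named, barriers are counted from the reactant at its lowest located minimum and given in electronic energy, in the gas phase, at ωB97M-V/def2-TZVP//B3LYP-D3(BJ)/def2-SVP. For the whole step the calculation has a reaction energy of 24.3 kcal/mol at ωB97M-V/def2-TZVP//B3LYP-D3(BJ)/def2-SVP in the gas phase, in electronic energy, between the separate, relaxed molecules of the two sides. At this level, and counted this way, the step is further uphill than the forecaster expected.

I ask about the medium next. The barrier, counted from the reactant at its lowest located minimum, moves by 0.2 kcal/mol on the way from the gas phase into the SMD (solvation model based on density) continuum model of acetonitrile, at B3LYP-D3(BJ)/def2-SVP, in electronic energy: the two values count as about the same.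

Last comes the climb itself, and on the geometries optimised at B3LYP-D3(BJ)/def2-SVP, the saddle point's and those of the minima on both sides, the barrier in electronic energy above the reactant at its lowest located minimum in the gas phase comes to 18.9 kcal/mol at B3LYP-D3(BJ)/def2-SVP, 24.8 kcal/mol at B3LYP-D3(BJ)/def2-TZVP, 23.5 kcal/mol at ωB97X-D/6-311+G(d,p), 21.4 kcal/mol at ωB97X-D/def2-SVP and 27.5 kcal/mol at ωB97M-V/def2-TZVP. The blind forecast of 23.0 kcal/mol for the barrier in electronic energy above the reactant at its lowest located minimum at ωB97M-V/def2-TZVP//B3LYP-D3(BJ)/def2-SVP in the gas phase turned out 4.5 kcal/mol too low.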